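Start with what sits at the reacting atoms in the drawing: `C[Se@@:1](=[O:4])[CH2:8]/[CH:7]=[CH:6]/c1cccc(Cl)c1>>C[Se:1][O:4][C@H:6](c1cccc(Cl)c1)[CH:7]=[CH2:8]`. As drawn, from left to right, this step is a [2,3]-sigmatropic rearrangement of an allylic sulfoxide or selenoxide (the Mislow-Evans type). On Se1 you find a methyl group and O4, doubly bonded, and Se1 also holds C8, a methylene carbon. C8 is joined to C7, which carries one hydrogen and a double bond to C6. C6 bears a phenyl ring with chlorine in the meta position. What is the reactant, then? It is an allylic selenoxide, drawn with a trans alkene and with Se1 as a stereocentre. Which bonds must change? C6-O4 forms and C8-Se1 breaks. Se1-O4 drops to a single bond, C6-C7 drops to a single bond, and C7-C8 rises to a double bond. Where do these atoms meet? At the saddle point, Se1, O4, C6, C7 and C8 form a ring of five atoms. And the product? It has O4 between Se1 and C6, and C6 is now a stereocentre that bears the aryl ring, one hydrogen and a terminal vinyl group made of C7 and C8. Barriers are heights above the reactant at its lowest located minimum; barriers are told in electronic energy, at B3LYP-D3(BJ)/def2-SVP; every structure stays as optimised in the gas phase; a solvent model changes the energy alone. This step's barrier stands at 9.5 kcal/mol in the gas phase and at 12.1 kcal/mol in a conductor-like polarizable continuum model of acetonitrile, a shift of +2.6 kcal/mol with the change of medium. In the class as counted, 157 steps, the shifts centre on a median of +2.8 kcal/mol, with eight of ten inside +1.9 kcal/mol to +3.4 kcal/mol; this step, itself counted, lies within that span. For a further step that belongs to this class, its barrier in the gas phase plus 2.8 kcal/mol stands for the one in the conductor-like model of acetonitrile; the margin that goes with the estimate is 0.9 kcal/mol (so far does the span reach from its median); the margin takes up the spread of the shift: how near a continuum model comes to a real solvent is another matter. Taking this step as the case, 9.5 kcal/mol plus 2.8 kcal/mol is 12.3 kcal/mol, and the calculation in the conductor-like model of acetonitrile has 12.1 kcal/mol; the two lie 0.2 kcal/mol apart, inside the margin; the barrier in the gas phase, left as it is, lies 2.6 kcal/mol from the value computed in the conductor-like model of acetonitrile. With the geometries unchanged, a better level, ωB97M-V/def2-TZVP, gives this step a gas-phase barrier of 17.9 kcal/mol.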